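Drawn as `COC[CH-:2][S@+:6](C)[C:5](C)(C)[CH3:3]>>COC[CH2:2][S:6]C.C[C:5](C)=[CH2:3]`, the step starts from a neutral molecule in which S6, formally positive, is bonded to a methyl group, to C2 and to C5. C2, the adjacent carbon, is formally negative and carries one hydrogen and a methoxymethyl group. C5 is the central carbon of a tert-butyl group: it bears two methyl groups and C3, a third methyl carbon, and H3 is one of the hydrogens on C3. As drawn, from left to right, this step is an alpha',beta elimination of a free sulfonium ylide over five centres, the ylide carbon taking the beta hydrogen, giving an alkene and a sulfide. Between the named atoms, H3-C2 forms, H3-C3 breaks and C5-S6 breaks, while C3-C5 rises to a double bond. One product is the sulfide `COC[CH2:2][S:6]C`, where C2 now bears two hydrogens, the former H3 among them, and S6 is formally uncharged with two carbon neighbours. The other is the alkene `[CH2:3]=[C:5](C)C`, with C3 as its methylene end and C5 bearing two methyl groups. In this class one molecule passes through the saddle point; its barriers here are measured from the reactant at its lowest located minimum, at B3LYP-D3(BJ)/def2-SVP, gas phase, on that level's own geometries and harmonic frequencies. No vibration is ever at rest; what all of them keep at absolute zero is the zero-point energy, and its change enters the barrier. With zero-point energy the barrier of this step reads 11.1 kcal/mol, in electronic energy 13.8 kcal/mol: they differ by the correction, -2.7 kcal/mol. -2.2 kcal/mol is the median correction over 62 of the class's steps, and -2.4 kcal/mol to -1.9 kcal/mol holds four in five of them; the step told here lies under that range. Once 2.2 kcal/mol was taken off, the electronic barrier came within the margin, 0.3 kcal/mol, of the barrier with zero-point energy in at least four of five counted steps; estimate a further step likewise. Checked on this step itself: 11.6 kcal/mol from the rule, 11.1 kcal/mol from the calculation, a distance of 0.5 kcal/mol, outside the margin. On the same geometries the more reliable ωB97M-V/def2-TZVP gives this step an electronic barrier of 23.2 kcal/mol.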